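The bonds to be made and broken are read off the atom labels of `CC(C)C[C:7]#[N+:6][S-:9].FC(F)(F)[C:4]#[CH:8]>>CC(C)C[c:7]1[n:6][s:9][c:4](C(F)(F)F)[cH:8]1`. The step drawn here, read from left to right, is a 1,3-dipolar cycloaddition of a nitrile sulfide to an alkyne. The nitrile sulfide `CC(C)C[C:7]#[N+:6][S-:9]` has C7 triply bonded to N6, and N6 singly bonded to S9; N6 carries the formal positive charge and S9 the formal negative one. C7 also bears an isobutyl group, attached through its methylene end, while N6 and S9 carry no further substituent. The alkyne `[CH:8]#[C:4]C(F)(F)F` has C4 triply bonded to C8; C8 carries one hydrogen, and C4 carries the trifluoromethyl group. The right side is a single neutral molecule, `CC(C)C[c:7]1[cH:8][c:4](C(F)(F)F)[s:9][n:6]1`, an isothiazole: a five-membered ring of three carbons, one nitrogen and one sulfur. Two bonds are new there: C7-C8 joins the nitrile carbon to the hydrogen-bearing alkyne carbon, and S9-C4 joins the sulfur to the alkyne carbon that bears the trifluoromethyl group. Gone are the two triple bonds, C7-N6 and C8-C4, whose atom pairs appear as ring bonds of the product. The formal charges on N6 and S9 are absent on the right. The geometries come from B3LYP-D3(BJ)/def2-SVP and stay the same at both levels; electronic energies in the gas phase are used throughout; a reaction energy is the difference between the separate, relaxed molecules of the two sides. The reaction energy of this step is -83.0 kcal/mol at M06-2X/def2-TZVP, -89.1 kcal/mol at ωB97M-V/def2-TZVP: a shift of -6.1 kcal/mol. Over 396 counted steps of this class, the same change of level shifts the reaction energy by -6.8 kcal/mol in the median, by -7.8 kcal/mol to -5.9 kcal/mol in eight of ten; this step, one of those counted, lies inside that span. Given a further step of the class, the class's rule gives that step's reaction energy at ωB97M-V/def2-TZVP as the one at M06-2X/def2-TZVP less 6.8 kcal/mol, give or take 1.0 kcal/mol, as far as that span reaches from the median; it is the shift's spread that the margin measures: how near either level comes to the true value is another matter. This step by the rule: -83.0 kcal/mol less 6.8 kcal/mol comes to -89.8 kcal/mol, against -89.1 kcal/mol at ωB97M-V/def2-TZVP, a gap of 0.7 kcal/mol, inside the margin.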